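The question is how high the barrier of this step lies and how long the two new bonds are at its transition state. The drawn reaction is `O(c1cc(c(OC)c2ccoc21)/[CH:1]=[CH:8]/C(=O)O)C.C1[CH:9]=[CH:2][CH:4]=[CH:6]1>>C1[C@H:9]2[C@@H:1]([C@@H:8](C(O)=O)[C@@H:6]1[CH:4]=[CH:2]2)c1c(c2ccoc2c(OC)c1)OC`. On the left, the substrate has an alkene, C1=C8. C1 is joined to a benzene ring that bears two methoxy groups and is fused to a furan, and C8 carries a carboxylic acid. The cyclopentadiene has C9 and C6 on either side of its methylene carbon, with double bonds C9=C2 and C4=C6. In the product C1-C9 and C8-C6 are new bonds, and the methylene carbon bridges C6 and C9. C1-C8 drops to a single bond. C9-C2 and C4-C6 drop to single bonds as well, and C2-C4 rises to a double bond. As drawn, the step is a Diels-Alder reaction.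

The forecaster was shown the structures, the changing bonds, the method and the questions, and no number. The forecaster reasoned that the cyclopentadiene was locked in a reactive shape and should need only slight distortion. The forecaster judged this alkene to be less reactive than a simple acrylic-type acceptor because it was disubstituted and conjugated with an electron-rich ring. The forecaster argued that the methoxy groups and the furan would push electron density into the alkene, mistakenly including the meta methoxy group, which unlike the ortho one cannot do so by resonance. It reasoned that conjugation between ring and alkene would be partly lost at the transition state. Against this, the forecaster expected attraction between the large aromatic surface and the cyclopentadiene to pull the electronic barrier down. The forecaster concluded with one figure for the barrier.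

For the lengths, the forecaster reasoned that the carboxylic acid would polarize the alkene and make C1 the electrophilic end. That alone should make C1-C9 the more advanced bond. The forecaster argued that the aryl group would offset this by donating electrons into C1 and by stabilizing radical-like character there. The forecaster therefore expected a nearly synchronous transition state with C1-C9 slightly the shorter bond.

A neural network potential named OrbMol v2 supplied energies and coordinates. The potential was trained to match ωB97M-V with def2-TZVPD. Geometries and energies both include a correction from a small network trained on similar steps at the potential's target DFT level. Gas-phase electronic energy is meant, measured from the separated molecules.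

The calculation shows a 13.1 kcal/mol barrier. The blind forecast of 14.0 kcal/mol for the barrier was 0.9 kcal/mol too high. Comparing the two sides of the step, the computed figure is a -26.5 kcal/mol reaction energy, between the separated, relaxed molecules of both sides. The path began from one initial conformer.

Now the structure of the saddle point. Wiberg bond orders and charges are those of GFN2-xTB. The bonds drawn double on the left show a bond order of 1.40 for C1-C8 at the saddle, a bond order of 1.43 for C9-C2 and a bond order of 1.47 for C4-C6. The bond drawn single between the two double bonds of the cyclopentadiene shows a bond order of 1.41 for C2-C4. The two new bonds show a bond order of 0.35 for C1-C9 and a bond order of 0.29 for C8-C6.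

For the finished bonds the computation gives C1-C9 at 1.57 Å in the path's last minimum and C8-C6 at 1.57 Å at the path's product end. The computed saddle point shows C1-C9 at 2.14 Å. The guess of 2.19 Å for C1-C9 turned out 0.05 Å too long. Its other new bond stands at C8-C6 at 2.25 Å at the transition state. The forecast of 2.26 Å for C8-C6 lay 0.01 Å too long. The carbonyl group on the alkene lies away from the diene (exo), and the other approach is not told here.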